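Which bonds have to be made and which broken in `c1ccc([C:8]#[N+:5][CH2-:9])cc1.C1[CH:3]=[CH:6]1>>c1ccc([C:8]2=[N:5][CH2:9][C@@H:6]3C[C@H:3]23)cc1`?

The step drawn here, read from left to right, is a 1,3-dipolar cycloaddition of a nitrile ylide to an alkene.

Two bonds form, C8-C3 and C9-C6, and both are new on the product side. No atom leaves its partner. C3-C6 drops to a single bond.

What stands on the left side? The nitrile ylide is a chain of three heavy atoms, C8, N5 and C9, with a phenyl ring on C8. C8 is joined to N5 by a triple bond, and N5 bears a formal positive charge. C9 is a methylene end with a formal negative charge, attached to N5 by a single bond. The alkene is cyclopropene, a three-membered carbon ring. Its double bond links C3 and C6, each with one hydrogen, and its third ring atom is a methylene carbon bonded to both.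

What stands on the right side? The product is one neutral bicyclic imine with no formal charges. Its nitrogen ring has five members and shares an edge with a three-membered carbon ring. The nitrogen ring runs C8, N5, C9, C6, C3, and the shared edge lies between C3 and C6. C8 and N5 are joined by a double bond. C3 and C6 are drawn as stereocentres.

Electronic energies in the gas phase are used throughout; both levels are run on one set of geometries, from B3LYP-D3(BJ)/def2-SVP; by reaction energy is meant the difference between the separate, relaxed molecules of the two sides.

This step's reaction energy is -99.3 kcal/mol at B3LYP-D3(BJ)/def2-SVP and -94.8 kcal/mol at B3LYP-D3(BJ)/def2-TZVP: the reaction energy shifts by +4.5 kcal/mol.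

Among the 262 steps counted for this class, the median shift is +4.9 kcal/mol, with eight of ten between +4.1 kcal/mol and +5.8 kcal/mol; among those counted, this step lies inside that span.

For a further step of this class, its reaction energy at B3LYP-D3(BJ)/def2-SVP plus 4.9 kcal/mol stands for the one at B3LYP-D3(BJ)/def2-TZVP, give or take 0.9 kcal/mol (how far that span reaches from its median); what the margin covers is the shift's spread among the counted steps, not the error of either level.

On this step: -99.3 kcal/mol plus 4.9 kcal/mol gives -94.4 kcal/mol; at B3LYP-D3(BJ)/def2-TZVP the calculation gives -94.8 kcal/mol; the two values lie 0.4 kcal/mol apart, inside the margin. With the geometries unchanged, a better level, ωB97M-V/def2-TZVP, gives this step a reaction energy of -105.5 kcal/mol.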